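Look first at what sits around the reacting atoms in `CS[C:4](=[S:7])[O:5][CH2:3][C@H:1](C)C(C)=O`. You see C1 carrying a methyl group, an acetyl group and the hydrogen H1. Next to it stands the methylene carbon C3, tied through O5 to C4, and C4 bears the thiocarbonyl sulfur S7 and a methylthio group. Here is the step as drawn: `CS[C:4](=[S:7])[O:5][CH2:3][C@H:1](C)C(C)=O>>CS[C:4]([SH:7])=[O:5].CC(=O)[C:1](C)=[CH2:3]`. The step drawn here, read from left to right, is a Chugaev elimination.

What has to change? The H1-S7 bond forms, H1-C1 breaks and C3-O5 breaks; C1-C3 rises to a double bond, O5-C4 rises to a double bond, and C4-S7 drops to a single bond. At the transition state the reacting atoms form a ring of six atoms, with the acetyl carbonyl group s-trans to the forming C1-C3 double bond.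

How high should the barrier be? The forecaster reasoned that a carbon-hydrogen bond and a carbon-oxygen bond were lost at once for only a weak sulfur-hydrogen bond and a carbon-carbon pi bond. It reasoned that the acetyl group should ease the step by spreading a partial negative charge on C1 and by conjugating with the new double bond. The forecaster expected the products to lie uphill, since a carbon-oxygen single bond and a carbon-hydrogen bond would be traded for a pi bond and a sulfur-hydrogen bond. It expected the new carbon-oxygen double bond and the conjugation to temper that climb.

Now to the calculation. What follows is electronic energy at ωB97M-V/def2-TZVP on geometries from B3LYP-D3(BJ)/def2-SVP in the gas phase wherever nothing else is named, with each barrier counted from the reactant at its lowest located minimum. For the saddle point you get a barrier in electronic energy above the reactant at its lowest located minimum at ωB97M-V/def2-TZVP//B3LYP-D3(BJ)/def2-SVP in the gas phase that comes to 41.1 kcal/mol. The blind forecast of 31.0 kcal/mol for the barrier in electronic energy above the reactant at its lowest located minimum at ωB97M-V/def2-TZVP//B3LYP-D3(BJ)/def2-SVP in the gas phase came out 10.1 kcal/mol too low.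

What happens when you leave the bare electronic energy? With zero-point energy included you reach a barrier in electronic energy with zero-point energy above the reactant at its lowest located minimum at ωB97M-V/def2-TZVP//B3LYP-D3(BJ)/def2-SVP in the gas phase that comes to 36.2 kcal/mol. The enthalpy of activation is the heat that a mole of reactant must take up at constant pressure to reach the transition state. Here that is a barrier in enthalpy above the reactant at its lowest located minimum at ωB97M-V/def2-TZVP//B3LYP-D3(BJ)/def2-SVP in the gas phase that comes to 36.4 kcal/mol. Free energy comes next, and the harmonic treatment yields a barrier in free energy (harmonic, 1 atm) above the reactant at its lowest located minimum at ωB97M-V/def2-TZVP//B3LYP-D3(BJ)/def2-SVP in the gas phase that comes to 36.1 kcal/mol. Treat the low modes after Grimme and you have a barrier in free energy (low modes after Grimme, 1 atm) above the reactant at its lowest located minimum at ωB97M-V/def2-TZVP//B3LYP-D3(BJ)/def2-SVP in the gas phase that comes to 36.0 kcal/mol. Switch the standard state and the harmonic route reaches a barrier in free energy (harmonic, 1 M) above the reactant at its lowest located minimum at ωB97M-V/def2-TZVP//B3LYP-D3(BJ)/def2-SVP in the gas phase that comes to 36.1 kcal/mol. The Grimme route then reaches a barrier in free energy (low modes after Grimme, 1 M) above the reactant at its lowest located minimum at ωB97M-V/def2-TZVP//B3LYP-D3(BJ)/def2-SVP in the gas phase that comes to 36.0 kcal/mol.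

Where does the count start? So far it has started from the reactant at its lowest located minimum. Count from the minimum at the reactant end of the path and you get a barrier in electronic energy above the minimum at the reactant end of the path at ωB97M-V/def2-TZVP//B3LYP-D3(BJ)/def2-SVP in the gas phase that comes to 40.8 kcal/mol.

And where does the step lead? The step has a 2.1 kcal/mol reaction energy in electronic energy between the minima at the two ends of the path at ωB97M-V/def2-TZVP//B3LYP-D3(BJ)/def2-SVP in the gas phase. The path also has a 0.7 kcal/mol reaction energy in electronic energy between the minima at the two ends of the path at B3LYP-D3(BJ)/def2-SVP in the gas phase. The calculation reports an 8.8 kcal/mol reaction energy in electronic energy between the separate, relaxed molecules of the two sides at ωB97M-V/def2-TZVP//B3LYP-D3(BJ)/def2-SVP in the gas phase. The blind forecast of 8.0 kcal/mol for the reaction energy in electronic energy between the separate, relaxed molecules of the two sides at ωB97M-V/def2-TZVP//B3LYP-D3(BJ)/def2-SVP in the gas phase came out 0.8 kcal/mol too low, which counts as a hit.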